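At the reactant end of the path a sceptic trusts only what is drawn, and what is drawn is `CCC[C:7](CCC)=[O+:1][O-:9].[OH2:5]>>CCC[C:7](CCC)([O:1][OH:9])[OH:5]`. The step drawn here, read from left to right, is a gas-phase addition of the O-H bond of a single water or alcohol molecule across a carbonyl oxide.

Look at the carbonyl oxide `CCC[C:7](CCC)=[O+:1][O-:9]`. C7 carries two propyl chains and a double bond to O1; O1 carries the formal positive charge and is bonded to O9, which carries the formal negative charge. The water molecule `[OH2:5]` brings O5 with H5 on it. In the drawn product `CCC[C:7]([OH:5])(CCC)[O:1][OH:9]`, C7 is bonded to two propyl chains, O1 and O5, O5 keeps its other hydrogen, and the former H5 is bonded to O9. Two bonds form, C7-O5 and O9-H5. One breaks, O5-H5. C7-O1 drops to a single bond.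

Two conventions need stating before any number is allowed in. Here energies are given in electronic energy at B3LYP-D3(BJ)/def2-SVP in the gas phase, unless something else is named, and a barrier is counted from the complex of the two partners. Further, the bond orders are of Wiberg's kind, in the IAO basis and the charges are IAO charges.

Begin with O5, H5 and O9. How far is O5 from C7 at this stage, and H5 from O9? In the calculation, at 3% of the stretch of the path in which the bonds change the electronic energy at B3LYP-D3(BJ)/def2-SVP in the gas phase is 6.0 kcal/mol above the complex of the two partners, with C7-O5 at 2.34 Å (bond order 0.11), O9-H5 at 1.73 Å (0.14), O5-H5 at 1.00 Å (0.74).

The saddle point is the next thing to pin down, and any claim about it needs a location. Where does the transition state lie? The transition state lies at 35% of the stretch of the path in which the bonds change. How high is it? The calculation finds a barrier of 9.5 kcal/mol in electronic energy above the complex of the two partners at B3LYP-D3(BJ)/def2-SVP in the gas phase. Beside it stands a barrier of 10.7 kcal/mol in electronic energy above the complex of the two partners at ωB97M-V/def2-TZVP//B3LYP-D3(BJ)/def2-SVP in the gas phase. How much of the bond change has the transition state actually made? The three forming and breaking bonds have made 29% of their change in bond order at the transition state, on average: by that measure (under 40% early, over 60% late) it is early; where it lies on the way, in per cent of the stretch, is another measure.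

Now H5, the atom that changes partners. Do O9-H5 and O5-H5 change together or one after the other? Along the path O9-H5 and O5-H5 change together. Is that also so at the transition state itself? At the transition state, O9-H5 and O5-H5 are about equally far along. And where does each of the two reach its midpoint? O9-H5 reaches half of its change at 43% of the stretch of the path in which the bonds change, and O5-H5 reaches half of its change at 44% of that stretch. And C7-O5, the bond at the carbon? C7-O5 reaches half of its change at 45% of that stretch.

To which atom does H5 belong at the next point of the path, and how long is C7-O5 there? On the computed path, at 50% of the stretch of the path in which the bonds change the electronic energy at B3LYP-D3(BJ)/def2-SVP in the gas phase is 3.2 kcal/mol above the complex of the two partners, with C7-O5 at 1.94 Å (bond order 0.56), O9-H5 at 1.05 Å (0.63), O5-H5 at 1.43 Å (0.26). The point at 50% of that stretch is not the path's end: its energy stands 31.2 kcal/mol above the minimum at the product end of the path. The calculation gives a reaction energy of -28.0 kcal/mol in electronic energy between the minima at the two ends of the path at B3LYP-D3(BJ)/def2-SVP in the gas phase.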